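Question: how high is the barrier, and what does the transition state look like, when `C=C(C(C)C#N)N(C)N` splits into `C=C=CC` and `CN(N)C#N`?

The forecaster could see the drawn structures, the list of bonds that change, and the method and medium to be used. It could see no energy, no length and no bond order from the calculation. The structures themselves say this much. In `C=[C:2]([N:3](C)N)[CH:7](C)[C:6]#N` the carbon C2 carries a terminal methylene group, the nitrogen N3 and the carbon C7. C7 in turn carries a methyl group and the cyano carbon C6. N3 bears a methyl group and an amino group. On the way to the products the bond N3-C6 forms, C7-C6 breaks and N3-C2 breaks, while C7-C2 rises to a double bond. The cyano group thus moves from carbon to nitrogen, and C2 ends with a double bond on each side. The four reacting atoms C2, N3, C6 and C7 close a ring of four atoms at the transition state.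

The forecaster reasoned that a cycle of four centres is an awkward arrangement, so that the barrier should be costly compared with a fragmentation through a wider cycle. It thought that several features would ease the climb. The cyano group was thought to migrate readily, and N3 was expected to attack the cyano carbon well. The forecaster also pictured some ionic character that the amino nitrogen would support at C2. Against this, the forecaster argued that N3-C2 should have partial double-bond character in the reactant, and that building the cumulated diene would cost energy of its own. For the geometry, the forecaster expected both breaking bonds to be stretched but still uncleaved. It reasoned that C7-C6 would have to lengthen the most to carry the cyano carbon across. It thought that N3-C2 would stay the tighter of the two, since it starts shorter and should be kept in place by conjugation. The forecaster judged bond breaking and bond making to be in rough balance, so that the transition state should lie midway along the path.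

Now the calculation, beginning with the geometry. The optimised reactant has C7-C6 at 1.47 Å at the reactant end of the path, and the saddle point has C7-C6 at 1.78 Å at the transition state. The forecast of 2.10 Å for C7-C6 is 0.32 Å longer than the calculated value. The other breaking bond starts with N3-C2 at 1.39 Å at the reactant end of the path and is found with N3-C2 at 2.14 Å at the transition state. On this length, the forecast of 1.90 Å for N3-C2 is 0.24 Å shorter than the calculated value. The new bond appears with N3-C6 at 1.49 Å, against N3-C6 at 1.34 Å at the product end of the path. The stationary point has a single imaginary frequency of 452i cm-1, and the path runs in one stage.

The energy comes next, and a convention is needed for it: barriers are counted from the minimum at the reactant end of the path; unless something else is named they are given in electronic energy, in the gas phase, at ωB97M-V/def2-TZVP//B3LYP-D3(BJ)/def2-SVP. The climb from the reactant comes out as an 88.8 kcal/mol barrier in electronic energy above the minimum at the reactant end of the path at ωB97M-V/def2-TZVP//B3LYP-D3(BJ)/def2-SVP in the gas phase. The blind forecast of 49.0 kcal/mol for the barrier in electronic energy above the minimum at the reactant end of the path at ωB97M-V/def2-TZVP//B3LYP-D3(BJ)/def2-SVP in the gas phase lies 39.8 kcal/mol under the calculated value. The fragmentation as a whole has a 34.8 kcal/mol reaction energy in electronic energy between the minima at the two ends of the path at ωB97M-V/def2-TZVP//B3LYP-D3(BJ)/def2-SVP in the gas phase.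

What remains is how far each bond has come at the saddle point. A word on terms: by bond order is meant the Wiberg bond order in the IAO basis, by charge the IAO charge, at B3LYP-D3(BJ)/def2-SVP. For the new bond, N3-C6 has made 72% of its change in bond order at the transition state. For the two breaking bonds, N3-C2 has made 72% of its change in bond order, whereas C7-C6 has made 44% of its change in bond order. Over all of them, the three forming and breaking bonds have made 63% of their change in bond order on average. As to the place of the saddle point on the path, the blind forecast that the transition state would be central does not hold: the transition state is late.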